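Which bonds have to be made and broken in `C/[CH:5]=[CH:3]/[CH-:7][N+:1]#[C:4]c1cc(F)cc(F)c1>>C[C@H:5]1[CH:3]=[CH:7][N:1]=[C:4]1c1cc(F)cc(F)c1`? As drawn, from left to right, this step is a 1,5-electrocyclisation of a C-vinyl nitrile ylide. You make one new bond, C4-C5, and no bond is lost outright. What stands on the left? An open chain, and you can read it from the methyl end: the methyl group sits on C5, C5 is double-bonded to C3, C3 is singly bonded to C7, C7 is bonded to N1, and N1 is triple-bonded to C4. C7 carries a formal negative charge, N1 a formal positive one, and each of C5, C3 and C7 bears one hydrogen. C4 bears the aryl group, a phenyl ring with two fluorine atoms, both meta to the ring carbon bonded to C4. What stands on the right? A five-membered ring with one nitrogen atom in it. C3-C5 drops to a single bond, and C7-C3 rises to a double bond. N1 has a double bond to C4 where the left side has a triple bond, and neither N1 nor C7 carries a formal charge. C5 now holds four different partners, the methyl group, its hydrogen, C3 and C4, and the drawing gives it a defined configuration. The comparison is of electronic energies in the gas phase; one set of geometries, optimised at B3LYP-D3(BJ)/def2-SVP, serves both levels; by reaction energy is meant the difference between the reactant and the product, each at its lowest located minimum. At M06-2X/def2-TZVP this step's reaction energy is -45.2 kcal/mol; at ωB97M-V/def2-TZVP it is -49.1 kcal/mol; that is a shift of -3.9 kcal/mol. Among the 145 steps counted for this class, the shift has a median of -3.9 kcal/mol, eight of ten from -4.3 kcal/mol to -3.1 kcal/mol; this step, one of those counted, lies inside that span. For a further step in this class, take 3.9 kcal/mol off its reaction energy at M06-2X/def2-TZVP to estimate the one at ωB97M-V/def2-TZVP, usually to within 0.8 kcal/mol (how far that span reaches from its median); what the margin covers is the shift's spread among the counted steps, not the error of either level. Worked on this step, -45.2 kcal/mol less 3.9 kcal/mol makes -49.1 kcal/mol: the value at ωB97M-V/def2-TZVP, to the tenth; taken over unchanged, the value at M06-2X/def2-TZVP would lie 3.9 kcal/mol from the one at ωB97M-V/def2-TZVP.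

How often such an estimate holds was counted on some computed cases of the class; for further cases it may hold less often.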